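`FC(F)(F)C[C@@:8]1([Cl:1])[N:3]=[N:5]1`

The bonds to be broken here are C8-N3 and C8-N5, and the reaction as drawn is `FC(F)(F)C[C@@:8]1([Cl:1])[N:3]=[N:5]1>>FC(F)(F)C[C:8][Cl:1].[N:3]#[N:5]`. As drawn, from left to right, this step is a loss of dinitrogen from a diazirine to a carbene.

The reactant `FC(F)(F)C[C:8]1([Cl:1])[N:3]=[N:5]1` holds a three-membered ring of one carbon and two nitrogen atoms. C8 is the ring carbon, and N3 and N5 are the two nitrogens. Each nitrogen has a single bond to C8, and the two are joined to each other by a double bond. Neither nitrogen carries any group outside the ring, and neither carries a hydrogen. C8 has four bonds and no hydrogen. Two of its bonds lie in the ring. The other two go to the chlorine atom Cl1 and to a methylene carbon with two hydrogens. That methylene carbon in turn carries a trifluoromethyl group, whose three fluorine atoms all stand on one carbon, two bonds away from C8. Every species in the reaction is drawn uncharged.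

Two bonds break in this step, C8-N3 and C8-N5, and both of them belong to the ring, so the ring is gone and the two nitrogens leave C8 as one separate molecule. No new bond between two separate atoms forms. N3 and N5 stay joined, and N3-N5 is drawn as a double bond on the left and as a triple bond in dinitrogen, `N#N`. What is new in the carbene `FC(F)(F)C[C:8][Cl:1]` is C8 with two bonds in place of four: it now bears Cl1 and the methylene carbon and nothing else.

Barriers from the reactant at its lowest located minimum, in electronic energy, in the gas phase, on geometries optimised at B3LYP-D3(BJ)/def2-SVP. -4.5 kcal/mol: by so much this step's barrier moves from B3LYP-D3(BJ)/def2-SVP, 34.8 kcal/mol, to B3LYP-D3(BJ)/def2-TZVP, 30.3 kcal/mol. Eight of ten of the 56 steps of its class computed alike show a move between -5.3 kcal/mol and -3.3 kcal/mol, with a median of -4.4 kcal/mol: this step lies inside that span. A next step of this class computed alike: its barrier at B3LYP-D3(BJ)/def2-SVP plus the class's median, give or take 1.1 kcal/mol, is what to expect at B3LYP-D3(BJ)/def2-TZVP: it held in eight of ten or more of these steps. For this step the sum is 30.4 kcal/mol and the barrier at B3LYP-D3(BJ)/def2-TZVP 30.3 kcal/mol: 0.1 kcal/mol apart, within the allowance; with nothing added the two barriers lie 4.5 kcal/mol apart; this step is one of the 56 steps counted.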